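The starting ether `[CH2:9]=[CH:7][CH2:5][O:2][c:11]1[cH:6][cH:1][c:13](C2CC2)[cH:4][cH:12]1` carries an allyl group on O2 and a cyclopropyl group on C13, the ring carbon opposite C11, where the oxygen is attached. C6 sits next to C11 and bears only a hydrogen. In the step, C6-C9 forms and O2-C5 breaks. The allyl chain ends up on C6, attached through its former far end, and O2 becomes the oxygen of a ketone in `[CH2:5]=[CH:7][CH2:9][C@@H:6]1[CH:1]=[C:13](C2CC2)[CH:4]=[CH:12][C:11]1=[O:2]`. Six atoms, O2, C5, C7, C9, C6 and C11, make up the ring at the transition state, which has the chair shape.

How high is the climb? The forecaster reasoned that two costs would set the barrier: the benzene ring gives up its special stability, and a strong bond from carbon to oxygen has to be partly broken. It thought that the new carbonyl group would pay back only part of this at the saddle point. The forecaster judged that the cyclopropyl group would neither help nor hinder the step. For the reaction energy, the forecaster expected the dienone to lie above the ether, since the ring's stability would stay lost until the phenol forms.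

A convention comes before any value: unless something else is named, an energy here is an electronic energy at ωB97M-V/def2-TZVP on geometries from B3LYP-D3(BJ)/def2-SVP in the gas phase, and a barrier is counted from the reactant at its lowest located minimum. For the allyl shift the calculation finds a barrier of 39.9 kcal/mol in electronic energy above the reactant at its lowest located minimum at ωB97M-V/def2-TZVP//B3LYP-D3(BJ)/def2-SVP in the gas phase. The blind forecast of 33.0 kcal/mol for the barrier in electronic energy above the reactant at its lowest located minimum at ωB97M-V/def2-TZVP//B3LYP-D3(BJ)/def2-SVP in the gas phase lies 6.9 kcal/mol under the calculated value. The dienone side comes out with a reaction energy of 8.6 kcal/mol in electronic energy between the separate, relaxed molecules of the two sides at ωB97M-V/def2-TZVP//B3LYP-D3(BJ)/def2-SVP in the gas phase. On the energy of the step, the blind forecast of 6.0 kcal/mol for the reaction energy in electronic energy between the separate, relaxed molecules of the two sides at ωB97M-V/def2-TZVP//B3LYP-D3(BJ)/def2-SVP in the gas phase lies 2.6 kcal/mol under the calculated value.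

A saddle point can be quoted with a second number of this sort. Here the computed path yields a barrier of 39.3 kcal/mol in electronic energy above the minimum at the reactant end of the path at ωB97M-V/def2-TZVP//B3LYP-D3(BJ)/def2-SVP in the gas phase.

Next, the same geometries at other levels: the barrier in electronic energy above the reactant at its lowest located minimum in the gas phase, always with the saddle point and the minima on both sides as optimised at B3LYP-D3(BJ)/def2-SVP, comes to 34.0 kcal/mol at B3LYP-D3(BJ)/def2-SVP, 32.0 kcal/mol at B3LYP-D3(BJ)/6-31G(d), 35.3 kcal/mol at PBE0-D3(BJ)/def2-TZVP, 42.1 kcal/mol at ωB97X-D/def2-SVP and 39.9 kcal/mol at ωB97M-V/def2-TZVP. Each can be set against the geometry's own level. With the other small basis, in electronic energy in the gas phase, the change from B3LYP-D3(BJ)/def2-SVP to B3LYP-D3(BJ)/6-31G(d)//B3LYP-D3(BJ)/def2-SVP lowers the barrier, counted from the reactant at its lowest located minimum, by 2.0 kcal/mol. For the second functional, in electronic energy in the gas phase, the change from B3LYP-D3(BJ)/def2-SVP to PBE0-D3(BJ)/def2-TZVP//B3LYP-D3(BJ)/def2-SVP raises the barrier, counted from the reactant at its lowest located minimum, by 1.2 kcal/mol. Finally, in electronic energy in the gas phase, the change from B3LYP-D3(BJ)/def2-SVP to ωB97X-D/def2-SVP//B3LYP-D3(BJ)/def2-SVP raises the barrier, counted from the reactant at its lowest located minimum, by 8.0 kcal/mol.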